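Notes to self, so that I can reread this case cold. The forecaster could see the structures, the bonds that change, the level, the medium and what was asked. It could see no number from the calculation, so every expectation below rests on the drawings alone.

The step as drawn: `Clc1ccccc1[N:9]=[N+:4]=[N-:5].O=[N+]([O-])[C:2]1=[CH:7]CCC1>>O=[N+]([O-])[C@:2]12CCC[C@H:7]1[N:9](c1ccccc1Cl)[N:4]=[N:5]2`

The step drawn here, read from left to right, is a 1,3-dipolar cycloaddition of an azide to an alkene.

Partner A is `[N-:5]=[N+:4]=[N:9]c1ccccc1Cl`, which bears N4, N5 and N9, and partner B is `O=[N+]([O-])[C:2]1=[CH:7]CCC1`, which bears C2 and C7.

Reading partner A off the drawing: N9 is the azide nitrogen bonded to the benzene ring, N4 is the middle nitrogen and N5 is the terminal one. The chlorine stands ortho to the azide chain. Partner B is a five-membered carbon ring with a double bond between C2 and C7. C2 carries the nitro group, C7 carries one hydrogen, and three methylene groups complete the ring. Two bonds form, N9-C7 and N5-C2. The double bond C7-C2 drops to a single bond, and so does the double bond N9-N4. The product is drawn with a new five-membered ring fused onto the old one, and the nitro group stays in place.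

Now the forecaster's reasoning. The forecaster reasoned that the nitro group should pull electron density out of the alkene and lower its empty orbital. It expected the chlorophenyl group to withdraw only mildly. The forecaster concluded that the main interaction would run from the occupied orbital of partner A into that empty orbital. It reasoned that this would favour N9-C7. The forecaster thought that C2 would be delayed by its nitro group and by ending up tetrasubstituted. From this one would expect a short N9-C7 distance and a clearly longer N5-C2 distance at the transition state.

For the barrier, partner A should be a sluggish dipole, and the substituted ring carbons should add to the climb. The forecaster judged that the nitro activation and the polarity match should pay part of that back. It arrived at a single estimate from that balance. On the look of the transition state, the forecaster argued that both forming bonds would still be long. It expected C2 to have pyramidalised only a little. The forecaster concluded that the transition state would be early.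

Now the calculation. The convention for what comes: the level is ωB97M-V/def2-TZVP//B3LYP-D3(BJ)/def2-SVP in the gas phase, the energies are given in electronic energy and a barrier is counted from the complex of the two partners, unless something else is named. The path runs in one stage.

How high is the climb, and does the medium move it? Going from the gas phase to the SMD (solvation model based on density) continuum model of acetonitrile at B3LYP-D3(BJ)/def2-SVP, in electronic energy, moves the barrier, counted from the separated molecules, by 0.8 kcal/mol: the two values count as about the same. The other solvent gives the same kind of check: going from the gas phase to the SMD (solvation model based on density) continuum model of toluene at B3LYP-D3(BJ)/def2-SVP, in electronic energy, moves the barrier, counted from the separated molecules, by 0.1 kcal/mol: the two values count as about the same. Next come the methods. Level after level on the same structures (the saddle point and the minima on both sides, from B3LYP-D3(BJ)/def2-SVP), the barrier in electronic energy above the complex of the two partners in the gas phase reads 17.6 kcal/mol at B3LYP-D3(BJ)/def2-SVP, 15.4 kcal/mol at B3LYP/6-31G(d), 20.8 kcal/mol at M06-2X/6-311+G(d,p), 20.8 kcal/mol at ωB97X-D/def2-SVP and 20.1 kcal/mol at ωB97M-V/def2-TZVP. The blind forecast of 18.0 kcal/mol for the barrier in electronic energy above the complex of the two partners at ωB97M-V/def2-TZVP//B3LYP-D3(BJ)/def2-SVP in the gas phase turned out 2.1 kcal/mol too low. The energy balance of the step is a reaction energy that comes to -27.6 kcal/mol in electronic energy between the minima at the two ends of the path at ωB97M-V/def2-TZVP//B3LYP-D3(BJ)/def2-SVP in the gas phase.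

On to geometry, with the finished bonds as a yardstick: the calculation has an N9-C7 distance of 1.48 Å at the product end of the path and an N5-C2 distance of 1.48 Å. The optimised transition state has an N9-C7 distance of 2.08 Å at the transition state. The forecast of 2.10 Å for N9-C7 turned out 0.02 Å too long, which counts as a hit. The partner bond stands at an N5-C2 distance of 2.18 Å. The forecast of 2.50 Å for N5-C2 turned out 0.32 Å too long.

How far have the bonds come? By bond order is meant the Wiberg bond order in the IAO basis, by charge the IAO charge, at B3LYP-D3(BJ)/def2-SVP. The forming bonds carry an N9-C7 bond order of 0.36 at the transition state and an N5-C2 bond order of 0.31. The reacting framework of the two partners shows a C7-C2 bond order of 1.43 and an N5-N4 bond order of 2.14. N9-C7 has covered 38% of the way to its product bond order, and N5-C2 has covered 32% of the way to its product bond order. The two forming bonds have made 35% of their change in bond order on average, with a synchronicity of 0.92 at the transition state. The blind forecast that the transition state would be early holds: this is an early transition state.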